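The drawing to start from is `C1CC12[CH:9]=[CH:6][CH:3]=[CH:8]2.C/[N:7]=[CH:5]/c1ccoc1>>C[N:7]1[C@@H:8]2C3(CC3)[C@@H:9]([CH:6]=[CH:3]2)[C@H:5]1c1ccoc1`. In the diene, a five-membered carbon ring, the end carbons C8 and C9 each sit right next to the one ring carbon that also belongs to a cyclopropane. In the imine, N7 carries a methyl group, and C5 carries a hydrogen and a furan ring. As drawn, from left to right, this step is a hetero-Diels-Alder reaction of a diene with a heterodienophile. Reading the product off the drawing, C9-C5 and C8-N7 are the new bonds. C5-N7 drops to a single bond, C6-C3 rises to a double bond, and C9-C6 and C3-C8 drop to single bonds.

Anyone planning to make this bicycle has two plain questions. How high is the barrier for this step? And how far does that number differ from one level of theory to another, on the very same structures?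

The saddle point, where the reacting atoms form a ring of six atoms in an endo shape, and the minima on both sides were optimised at B3LYP-D3(BJ)/def2-SVP. Every other level here is a single point on those geometries. The level is B3LYP-D3(BJ)/def2-SVP in the gas phase, the energies are given in electronic energy and a barrier is counted from the separated molecules, unless something else is named. The reference figure for this step is a barrier that comes to 25.4 kcal/mol in electronic energy above the separated molecules at B3LYP-D3(BJ)/def2-SVP in the gas phase. The first single point shows a barrier that comes to 26.4 kcal/mol in electronic energy above the separated molecules at B3LYP-D3(BJ)/6-31G(d)//B3LYP-D3(BJ)/def2-SVP in the gas phase. Another has a barrier that comes to 28.7 kcal/mol in electronic energy above the separated molecules at M06-2X/6-31G(d)//B3LYP-D3(BJ)/def2-SVP in the gas phase. The one after it has a barrier that comes to 29.6 kcal/mol in electronic energy above the separated molecules at M06-2X/6-311+G(d,p)//B3LYP-D3(BJ)/def2-SVP in the gas phase. The last of the four shows a barrier that comes to 26.8 kcal/mol in electronic energy above the separated molecules at PBE0-D3(BJ)/def2-TZVP//B3LYP-D3(BJ)/def2-SVP in the gas phase.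

What about the two ends of the path, the starting molecules and the product? The reference figure here is a reaction energy that comes to -7.5 kcal/mol in electronic energy between the separate, relaxed molecules of the two sides at B3LYP-D3(BJ)/def2-SVP in the gas phase. The same four single points come in the same order. The calculation shows a reaction energy that comes to -6.0 kcal/mol in electronic energy between the separate, relaxed molecules of the two sides at B3LYP-D3(BJ)/6-31G(d)//B3LYP-D3(BJ)/def2-SVP in the gas phase. The second entry is a reaction energy that comes to -11.9 kcal/mol in electronic energy between the separate, relaxed molecules of the two sides at M06-2X/6-31G(d)//B3LYP-D3(BJ)/def2-SVP in the gas phase. The third is a reaction energy that comes to -9.0 kcal/mol in electronic energy between the separate, relaxed molecules of the two sides at M06-2X/6-311+G(d,p)//B3LYP-D3(BJ)/def2-SVP in the gas phase. The fourth is a reaction energy that comes to -10.5 kcal/mol in electronic energy between the separate, relaxed molecules of the two sides at PBE0-D3(BJ)/def2-TZVP//B3LYP-D3(BJ)/def2-SVP in the gas phase.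

How far does each single point stand from the barrier at the geometry's own level? Taking the levels in the same order, set against B3LYP-D3(BJ)/def2-SVP, B3LYP-D3(BJ)/6-31G(d)//B3LYP-D3(BJ)/def2-SVP moves the barrier, counted from the separated molecules, by 1.0 kcal/mol: the two values count as about the same; both barriers are in electronic energy in the gas phase. For the next one, set against B3LYP-D3(BJ)/def2-SVP, M06-2X/6-31G(d)//B3LYP-D3(BJ)/def2-SVP raises the barrier, counted from the separated molecules, by 3.3 kcal/mol; both barriers are in electronic energy in the gas phase. Then, set against B3LYP-D3(BJ)/def2-SVP, M06-2X/6-311+G(d,p)//B3LYP-D3(BJ)/def2-SVP raises the barrier, counted from the separated molecules, by 4.2 kcal/mol; both barriers are in electronic energy in the gas phase. Finally, set against B3LYP-D3(BJ)/def2-SVP, PBE0-D3(BJ)/def2-TZVP//B3LYP-D3(BJ)/def2-SVP raises the barrier, counted from the separated molecules, by 1.4 kcal/mol; both barriers are in electronic energy in the gas phase.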